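What are the geometry of the transition state and the height of the barrier in the step `C(N(C(=O)N[C@H]1CN(CC1)c1cccc(c1)C)c1[c:2]cccc1Br)[CH:4]=[CH2:7]>>C1[C@@H](NC(=O)N2C[C@@H:4]([CH2:7])[c:2]3c2c(Br)ccc3)CN(C1)c1cccc(c1)C`? C2 is the radical carbon of the aryl ring and sits next to the ring carbon that bears the urea nitrogen. The bromine stands on the other neighbour of that ring carbon. C4 is the internal carbon of the allyl group, and C7 is its terminal methylene. The bond C4-C2 forms and C7-C4 falls to a single bond, which leaves the radical on C7. What happens here is an attack of an aryl radical on an allyl group that closes a five-membered ring.

The forecaster reasoned that the high-energy sigma orbital made the aryl radical very reactive. It argued that the step traded a pi bond for a strong sigma bond and gave a more stable alkyl radical. The transition state should therefore be early. The forecaster thought that the twist forced by the bromine would hold the allyl group near the radical orbital. The planar urea nitrogen was thought to raise the barrier slightly. Freezing the rotations of the allyl arm should add some free energy to the barrier. The forming bond should be long in an early transition state, and the small ring should tighten it slightly.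

The computed geometries show C4-C2 of length 2.29 Å in the transition state and C7-C4 measuring 1.35 Å in the transition structure. On the forming bond, the guess of 2.30 Å for C4-C2 lay 0.01 Å too long. For comparison, the alkene bond appears with C7-C4 at 1.32 Å at the path's reactant end. The new ring has C4-C2 at 1.52 Å in the path's last minimum and C7-C4 measuring 1.48 Å at the path's end.

Now the energies. Gas-phase free energy (low modes treated after Grimme, at 298 K and 1 atm) is meant, counted from the minimum at the start of the path. Both geometries and energies rest on OrbMol v2, which is a neural network potential. This step has a 5.0 kcal/mol barrier. The blind guess of 6.0 kcal/mol for the barrier ended up 1.0 kcal/mol too high. The product side comes with a -29.8 kcal/mol reaction energy, from one end of the path to the other. One starting conformer underlies the barrier. The potential imitates ωB97M-V with def2-TZVPD.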